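I start with what is drawn. The diene is `Cl[c:1]1[cH:6][cH:2][cH:3]o1`, a five-membered ring with one oxygen. C1 carries a chlorine and sits next to the ring oxygen. C3 sits on the other side of that oxygen and carries only hydrogen. C6 and C2 are the two carbons in between. The partner is `[CH2:4]=[C:9](Cl)C(=O)OC`. Its C9 bears a chlorine and the methyl ester group. Its C4 is a plain methylene end.

Now the bonds. C1-C9 forms and C3-C4 forms. C6-C2 rises to a double bond. C1-C6, C2-C3 and C9-C4 each drop to a single bond. The reacting atoms make a ring of six at the saddle point, in the exo shape, with the ester carbonyl s-cis to the C9-C4 double bond. The product is `COC(=O)[C@@:9]1(Cl)[CH2:4][C@@H:3]2[CH:2]=[CH:6][C@@:1]1(Cl)O2`, with the oxygen as a bridge between C1 and C3.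

What would one expect from the structures alone? The forecaster reasoned that giving up the stabilisation of the furan ring should make the reaction release less energy than an open-chain diene would. It reasoned that the oxygen bridge should add further cost. The forecaster thought that joining two carbons which each carry heavy substituents should take away some of the energy released. For the climb, the forecaster judged the ester to make the alkene a good acceptor, but it reasoned that the exo shape and the substituted ends should put the barrier somewhat above that of a plain furan addition.

Now I need energies, so I fix the convention: what follows is electronic energy at ωB97M-V/def2-TZVP on geometries from B3LYP-D3(BJ)/def2-SVP in the gas phase wherever nothing else is named, with each barrier counted from the separated molecules. For the bare saddle point I get a barrier of 18.2 kcal/mol in electronic energy above the separated molecules at ωB97M-V/def2-TZVP//B3LYP-D3(BJ)/def2-SVP in the gas phase. On the height of that climb: the blind forecast of 21.0 kcal/mol for the barrier in electronic energy above the separated molecules at ωB97M-V/def2-TZVP//B3LYP-D3(BJ)/def2-SVP in the gas phase lies 2.8 kcal/mol over the calculated value. The blind forecast of -13.0 kcal/mol for the reaction energy in electronic energy between the separate, relaxed molecules of the two sides at ωB97M-V/def2-TZVP//B3LYP-D3(BJ)/def2-SVP in the gas phase lies 1.6 kcal/mol over the calculated value and counts as a hit.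

That was one kind of energy. I walk on through the others. With the vibrations at rest included, going from electronic energy to electronic energy with zero-point energy at B3LYP-D3(BJ)/def2-SVP in the gas phase raises the barrier, counted from the separated molecules, by 1.2 kcal/mol. The enthalpy of activation is the difference in enthalpy between the transition state and its starting point, thermal energy of motion included. Here going from electronic energy to enthalpy at B3LYP-D3(BJ)/def2-SVP in the gas phase moves the barrier, counted from the separated molecules, by 0.7 kcal/mol, which counts as about the same. Next is the free energy, and going from electronic energy to free energy (harmonic, 1 atm) at B3LYP-D3(BJ)/def2-SVP in the gas phase raises the barrier, counted from the separated molecules, by 14.9 kcal/mol. I change the treatment of the low modes and find a barrier of 33.5 kcal/mol in free energy (low modes after Grimme, 1 atm) above the separated molecules at ωB97M-V/def2-TZVP//B3LYP-D3(BJ)/def2-SVP in the gas phase. I go back to the harmonic treatment and change the standard state, which leaves me with a barrier of 31.2 kcal/mol in free energy (harmonic, 1 M) above the separated molecules at ωB97M-V/def2-TZVP//B3LYP-D3(BJ)/def2-SVP in the gas phase.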